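`CC[C@H:1]1[CH2:7][CH:3]=[N:8]1>>CC/[CH:1]=[N:8]/[CH:3]=[CH2:7]`

`Fc1ccc([C@@H:1]2[CH2:7][CH:3]=[N:8]2)cc1>>Fc1ccc(/[CH:1]=[N:8]/[CH:3]=[CH2:7])cc1`

Each of the two reactions drawn here, read from left to right, is a four-electron ring opening of a 1-azetine.

The single change between the two structures is the group on C1: an ethyl group in the ethyl member and, in the 4-fluorophenyl member, a 4-fluorophenyl group, attached through the carbon of the benzene ring opposite the fluorine. The rest of the drawing is common to the two. Each reactant is a four-membered ring of three carbons and one nitrogen, made up of C1, C7, C3 and N8. C3 and N8 share the ring's double bond, and C7 is a methylene carbon. C1 is a stereocentre bonded to C7, N8, one hydrogen and the varied group. One bond breaks in each reaction, C7-C1, and no bond forms between atoms not already joined. C7-C3 rises to a double bond, N8-C1 rises to a double bond, and C3-N8 drops to a single bond. The varied group stands directly on C1, an atom of the breaking bond. The products are open chains with the atom sequence C1, N8, C3, C7: C7 is a terminal methylene, and C1 is an imine carbon holding one hydrogen and the ethyl or 4-fluorophenyl group.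

The level and the medium stay the same throughout: B3LYP-D3(BJ)/def2-SVP, in the gas phase; which barrier is the lower is said only for gaps over 1.0 kcal/mol; one set of geometries, from B3LYP-D3(BJ)/def2-SVP, serves both kinds of energy, and the harmonic frequencies come from there too; for either member a barrier is the height above the reactant at its lowest located minimum; the free energies are for 298.15 K, each molecule taken as an ideal gas at 1 atm.

The ethyl member's barrier stands at 31.9 kcal/mol and the 4-fluorophenyl member's at 25.5 kcal/mol in electronic energy: the two lie 6.4 kcal/mol apart, and the 4-fluorophenyl member has the lower barrier.

For the ethyl member the barrier in free energy is 29.8 kcal/mol, for the 4-fluorophenyl member it is 24.5 kcal/mol: the 4-fluorophenyl member has the lower one, by 5.3 kcal/mol.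

The ethyl member's barrier moves by -2.1 kcal/mol from electronic energy to free energy, the 4-fluorophenyl member's by -1.0 kcal/mol; taken as the 4-fluorophenyl member's barrier less the ethyl member's, the gap is -6.4 kcal/mol in electronic energy and -5.3 kcal/mol in free energy, a move of 1.1 kcal/mol.

Taking the counted pairs of the class together, 399 pairs of 336 reactions, the same change of the kind of energy moves a barrier by 1.6 kcal/mol in the median and a pair's gap by 0.3 kcal/mol, sizes without sign; eight of ten gaps move by 0.7 kcal/mol or less; among the 266 pairs with a called gap in electronic energy the order is the same in free energy for 251, the other way round for none and too close to call for 15; this pair is one of those counted.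

For a further pair of this class, the estimate of the gap in free energy is the gap in electronic energy, to within 0.7 kcal/mol in eight cases of ten; against a gap's 0.3 kcal/mol, a barrier's own median move is 1.6 kcal/mol: twice as much or more; these numbers are on the change of the kind of energy alone, not on how true the harmonic treatment is.

Worked on this pair: a move of 1.1 kcal/mol, beyond the 0.7 kcal/mol that eight of ten keep; the order of the two holds, with the 4-fluorophenyl member the lower in electronic energy as in free energy.

How often such an estimate holds was counted on some computed cases of the class; for further cases it may hold less often.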